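Start with the groups around the reacting atoms in `COC(=O)[C:7](S(C)(=O)=O)=[N+:3]=[N-:8].Br[C:9]#[CH:6]>>COC(=O)[C@@:7]1(S(C)(=O)=O)[N:3]=[N:8][C:9](Br)=[CH:6]1`. You can see that C7 carries an ester group and a methylsulfonyl group and is bonded to N3, which in turn is bonded to the end nitrogen N8. On the other molecule, C9 carries the bromine and C6 carries a hydrogen. The step drawn here, read from left to right, is a 1,3-dipolar cycloaddition of a diazo compound to an alkyne. Partner A is `COC(=O)[C:7](=[N+:3]=[N-:8])S(C)(=O)=O`, which bears N3, C7 and N8, and partner B is `[CH:6]#[C:9]Br`, which bears C6 and C9.

What has to happen? Two bonds form, C7-C6 and N8-C9, and a ring of five atoms closes. In the drawing, C7-N3 drops to a single bond and the triple bond C6-C9 becomes a double bond. That leaves you several open questions. Do these changes come in one stretch of the path or in separate ones? How long are the new bonds at the transition state, and how far has each come? Which partner gives electrons? And what does all this cost?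

Take the path itself. Along the path the bonds change in one stage. Now go to the saddle point, where the calculation finds lengths of 2.21 Å for C7-C6 and 2.29 Å for N8-C9 at the transition state. In the finished ring you have C7-C6 measuring 1.48 Å at the product end of the path and N8-C9 measuring 1.43 Å.

How far is that in terms of bonding? The charges are IAO charges and the bond orders are of Wiberg's kind, in the IAO basis, at B3LYP-D3(BJ)/def2-SVP. C7-C6 has covered 30% of the way to its product bond order at the transition state, and N8-C9 has covered 24% of the way to its product bond order. Among the bonds already present, the structure has a C7-N3 bond order of 1.25, a C6-C9 bond order of 2.50 and an N3-N8 bond order of 2.32. Where does that put the saddle point between the two ends? The transition state is early.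

Which partner gives electrons? Partner A has given up 0.08 e of charge at the transition state, and partner B has taken up 0.08 e of charge at the transition state. Which pair of frontier orbitals lies closer? Here the gap from the HOMO of partner A to the LUMO of partner B at B3LYP-D3(BJ)/def2-SVP, 7.5 eV, is larger than the gap from the HOMO of partner B to the LUMO of partner A at B3LYP-D3(BJ)/def2-SVP, 4.7 eV.

Now for the energies. Unless something else is named, an energy here is an electronic energy at ωB97M-V/def2-TZVP on geometries from B3LYP-D3(BJ)/def2-SVP in the gas phase and a barrier is counted from the complex of the two partners. What does it cost to bend each partner into shape? Here the electronic distortion energy of partner B at B3LYP-D3(BJ)/def2-SVP in the gas phase, 11.2 kcal/mol, is smaller than that of partner A, 19.9 kcal/mol. The two bent partners then meet with an electronic interaction energy of -15.1 kcal/mol between the two distorted partners at the transition state at B3LYP-D3(BJ)/def2-SVP in the gas phase.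

How high is the step? The climb comes out as a barrier of 26.7 kcal/mol above the complex of the two partners, in electronic energy at ωB97M-V/def2-TZVP//B3LYP-D3(BJ)/def2-SVP in the gas phase. And where does it end? The path closes with a reaction energy of -42.3 kcal/mol between the minima at the two ends of the path, in electronic energy at ωB97M-V/def2-TZVP//B3LYP-D3(BJ)/def2-SVP in the gas phase.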